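What does the saddle point of this step look like, and what does it cost?

The step as drawn: `[N+]([O-])(c1oc(cc1)C[N:7]1C[C@@H]2[C@H](C1)CN(C(C(C)(C)C)=O)C2)=O.C=C[CH2:5][Br:9]>>C=C[CH2:5][N@+:7]1(Cc2ccc([N+](=O)[O-])o2)C[C@H]2CN(C(=O)C(C)(C)C)C[C@H]2C1.[Br-:9]`

What happens here is a displacement of halide from an alkyl halide by a tertiary amine.

Begin with the drawing. The substrate is two fused five-membered rings, each holding one nitrogen. One of those nitrogens carries a carbonyl group with a tert-butyl group on it. The other, N7, carries a methylene linked to a furan ring with a nitro group, and it has two ring carbons as its remaining neighbours. In the allyl bromide, C5 is a methylene between the vinyl group and Br9. In the product, N7 bears four carbons and a positive charge, and Br9 stands apart as bromide. So two bonds change: N7-C5 forms and C5-Br9 breaks.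

What has to be known about them? Their lengths, to begin with. The reactant shows a C5-Br9 distance of 1.96 Å at the path's reactant end. Next comes N7-C5 at 1.97 Å and C5-Br9 at 2.57 Å in the transition structure. The other side of the step has an N7-C5 separation of 1.52 Å at the product end of the path.

Lengths alone leave open how much of each bond is present. Here GFN2-xTB gave both the charges and the Wiberg bond orders. The calculation returns an N7-C5 bond order of 0.37 in the transition state and a C5-Br9 bond order of 0.42.

Which partner supplies the electrons? The substrate has given up charge at the transition state, and the allyl bromide has taken up charge at the saddle point.

That leaves the cost. The scale is gas-phase electronic energy, from the complex of both partners, unless noted. Behind energies and structures stands a neural network potential, OrbMol v2. The calculation gives this step a 27.3 kcal/mol barrier. The path was followed from a single starting conformer. The potential was trained to match ωB97M-V in def2-TZVPD.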